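`C=[C:9](C)[N:4](N)[CH:5]=[C:8](C)C`

The bond to be made is C9-C8 and the bond to be broken is N4-C9 in the reaction `C=[C:9](C)[N:4](N)[CH:5]=[C:8](C)C>>C=[C:9](C)[C:8](C)(C)/[CH:5]=[N:4]/N`. Steps of two public data sets, computed anew, with the same pattern of forming, breaking and order-changing bonds between the same elements make up its class. The reactant is a neutral, open-chain hydrazine whose N4 carries three substituents. One is an amino group, whose nitrogen bears two hydrogens. Another is an isopropenyl group, bound through C9; this carbon also bears a methyl group and is joined by a double bond to a methylene end. The third is an alkenyl group, bound through C5; this carbon bears one hydrogen and is joined by a double bond to C8, which carries two methyl groups. The atoms C9, N4, C5 and C8 thus make up a chain through the nitrogen, and its two ends, C9 and C8, are the atoms to be joined. N4-C5, drawn as a single bond in the reactant, rises to a double bond. C8-C5, drawn as a double bond in the reactant, drops to a single bond. The isopropenyl group therefore passes from N4 to C8, across C5. At the saddle point, the reacting atoms form a ring of four atoms. No hydrogen changes its atom, and the amino group, the methylene end and the three methyl groups stay on the atoms that bear them in the reactant. The product is a neutral, open-chain hydrazone. Its new carbon-carbon bond makes C8 a quaternary carbon, bearing C9, C5 and two methyl groups, and its new double bond joins C5 to N4, which bears the amino group.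

Both barriers are electronic energies in the gas phase, counted from the minimum at the reactant end of the path, on geometries from B3LYP-D3(BJ)/def2-SVP. 66.5 kcal/mol at B3LYP/def2-SVP, 65.6 kcal/mol at B3LYP-D3(BJ)/def2-SVP: this step's barrier moves by -0.9 kcal/mol between the two. Eight of ten of the 196 steps of its class computed alike show a move between -1.3 kcal/mol and +0.7 kcal/mol, with a median of -0.1 kcal/mol: this step lies inside that span. The class's median move, -0.1 kcal/mol, is small: what counts on a next step of this class computed alike is the allowance: the barrier at B3LYP/def2-SVP with the median added came within 1.2 kcal/mol of the barrier at B3LYP-D3(BJ)/def2-SVP in eight of ten or more of these steps. For this step the sum is 66.4 kcal/mol and the barrier at B3LYP-D3(BJ)/def2-SVP 65.6 kcal/mol: 0.8 kcal/mol apart, within the allowance; taken as it is, the barrier at B3LYP/def2-SVP misses that at B3LYP-D3(BJ)/def2-SVP by 0.9 kcal/mol; this step is one of the 196 steps counted.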